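Bonds to make and break, in `C=[C:8]([C:9]#N)[N:3]=[C:1]=O>>C=[C:8]=[N:3][C:1](=O)[C:9]#N`: C1-C9 is the one to make, C8-C9 the one to break. Steps of two public data sets, computed anew, with the same pattern of forming, breaking and order-changing bonds between the same elements make up its class. The starting material, `C=[C:8]([C:9]#N)[N:3]=[C:1]=O`, is a single molecule, an isocyanate whose nitrogen is attached to an alkene carbon. That alkene carbon is C8. It bears a methylene end through a double bond, the cyano group through C9, and N3 through a single bond. N3 is the isocyanate nitrogen, and it bears a double bond to C1. C1 is the central carbon of the isocyanate, with its second double bond going to oxygen. The methylene end carries two hydrogens, and C8, N3 and C1 carry none. No second molecule takes part in this step: one molecule goes in, and one molecule of the same atoms comes out. The cyano group changes its carbon of attachment, from C8 to C1, and its triple bond stands on both sides of the arrow. At the saddle point, the reacting atoms C8, N3, C1 and C9 form a ring of four atoms. Along the chain between the two carbons, C8-N3 rises to a double bond and N3-C1 drops to a single bond. The product, `C=[C:8]=[N:3][C:1](=O)[C:9]#N`, is a ketenimine and an acyl cyanide in one molecule. C8 now bears two double bonds, one to the methylene end and one to N3, and C1 now bears oxygen, N3 and the cyano group.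

On geometries from B3LYP-D3(BJ)/def2-SVP throughout: electronic energies in the gas phase, with barriers from the minimum at the reactant end of the path. This step's barrier is 85.8 kcal/mol at M06-2X/def2-TZVP and 83.4 kcal/mol at ωB97M-V/def2-TZVP: it moves by -2.4 kcal/mol. The class's own record, 135 steps computed alike: a median move of +0.7 kcal/mol, eight of ten from -1.7 kcal/mol to +2.5 kcal/mol: this step lies under the lower end of that span. A next step of this class computed alike: its barrier at M06-2X/def2-TZVP plus the class's median, give or take 2.4 kcal/mol, is what to expect at ωB97M-V/def2-TZVP: it held in eight of ten or more of these steps. This step's own sum, 86.5 kcal/mol, misses its barrier at ωB97M-V/def2-TZVP by 3.1 kcal/mol: more than the allowance; taken as it is, the barrier at M06-2X/def2-TZVP misses that at ωB97M-V/def2-TZVP by 2.4 kcal/mol; this step is one of the 135 steps counted.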